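`C[CH2:2][c:6]1cc[s:8][c:4]1-[c:5]1[c:1]2[cH:3]cccc2c(=O)n(CCn2ccnc2)[n:7]1`

A student asks: how high is the barrier for turning about C4-C5? We begin with the drawing and keep the energies for the end. Here is the molecule: `C[CH2:2][c:6]1cc[s:8][c:4]1-[c:5]1[c:1]2[cH:3]cccc2c(=O)n(CCn2ccnc2)[n:7]1`. The atom C4 sits in a five-membered thiophene ring, and that ring also carries an ethyl group. The atom C5 sits in a six-membered ring that holds a carbonyl group and a pair of bonded nitrogens, and a benzene ring is fused to it. From the outer nitrogen a chain leads to an imidazole ring, at the far end of the molecule from the bond that turns. Behind geometries and energies stands a neural network potential, OrbMol v2. Now take the ring atoms around the bond one by one. Next to the axis, C6 bears a methylene carbon, S8 is bare, C1 belongs to a fused ring and N7 is bare. The motion is a turn about the bond that joins two aromatic rings, through the plane. Going through the plane brings C6 past N7 and S8 past C1. The drawing leaves three questions open: how far must the rings turn, how near do the passing atoms come, and what does the passage cost? Start with the turning. At the top the twist of one ring against the other comes to 2°; it is about 70° at the outset and about 55° at the finish. At the top the torsion C6-C4-C5-C1 comes to -176°. The bond and its neighbouring angle come next. C4-C5 is 1.48 Å at the outset, 1.49 Å at the top and 1.48 Å at the finish. The angle C6-C4-C5 keeps the value 127° from start to end. Now look at the contacts. Where C6 passes N7, the nearest approach is H2···N7 at 2.38 Å. At the top, where S8 meets C1, S8···H3 is down to 2.31 Å. That leaves the cost. Counting starts at the starting form, in gas-phase electronic energy, unless noted. The molecule pays a climb of 7.8 kcal/mol in electronic energy to the saddle point, and the same passage carries a free energy barrier of 8.8 kcal/mol at 298 K (Grimme's treatment of low modes). The path started from a single starting conformer. From the finish, the molecule faces a barrier of 6.6 kcal/mol in electronic energy for the way back. The potential was fitted to ωB97M-V in def2-TZVPD. The step ends 1.2 kcal/mol above its start in electronic energy. In free energy at 298 K, the end minus the start is 1.1 kcal/mol. One last item for your notes. The passage with C6 facing C1 was not computed.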